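The task: follow the step `CC(C)[N+:1](=[CH2:6])[CH-:3]/[CH:8]=[C:4](/C)[CH3:5]>>CC(C)[N:1]([CH3:6])/[CH:3]=[CH:8]\[C:4](C)=[CH2:5]` along its path and state its barrier, the place of its transition state and its reaction energy.

At the reactant end H5 is bonded to C5, a methyl carbon on C4, and C6 is the methylene carbon joined to N1 by a double bond. N1 carries the formal positive charge and an isopropyl group. C3, also bonded to N1, carries the formal negative charge. C3 is joined by a single bond to C8, C8 by a double bond to C4, and C4 carries a further methyl group besides C5. The step drawn here, read from left to right, is a [1,6] shift of hydrogen from a methyl group, cis to the dipole on the far carbon of the vinyl group, to the methylene end of a vinyl azomethine ylide, giving an N-methyl-1-aminodiene.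

As drawn, one bond forms, H5-C6, and one breaks, H5-C5. The chain that carries the shift runs C5, C4, C8, C3, N1, C6, and every atom of this chain stays bonded to its neighbours in the drawn product. Between the two drawn structures C5-C4 rises to a double bond, C8-C3 rises to a double bond, C4-C8 drops to a single bond and N1-C6 drops to a single bond. The product as drawn has no formal charges. There C6 is a methyl carbon on N1, and C5 is a methylene end on C4. The drawn step changes no bond of the isopropyl group.

Now to the path. Here the level is B3LYP-D3(BJ)/def2-SVP in the gas phase, energies are told in electronic energy and a barrier is measured from the minimum at the reactant end of the path, save where something else is named. In the same way, by bond order is meant the Wiberg bond order in the IAO basis, by charge the IAO charge.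

The atoms to watch on the way are H5, C6 and C5. For these three, the point at 43% of the stretch of the path in which the bonds change has an electronic energy at B3LYP-D3(BJ)/def2-SVP in the gas phase of 3.9 kcal/mol above the minimum at the reactant end of the path, with 1.51 Å for H5-C6 (bond order 0.36), 1.29 Å for H5-C5 (0.57).

Where does the transition state lie? 43% of the stretch of the path in which the bonds change lies before the transition state.

How far have the bond changes come at the transition state? Judged by how far the bond changes have come at the transition state, 36% on average (under 40% early, over 60% late), the transition state is early; the per cent of the stretch says where it lies on the way, which is another measure. Along the path the bonds change in one stage.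

How high is the barrier to the shift of H5? The calculation finds a barrier of 3.9 kcal/mol above the minimum at the reactant end of the path, in electronic energy at B3LYP-D3(BJ)/def2-SVP in the gas phase. Beside it stands a barrier of 6.7 kcal/mol above the minimum at the reactant end of the path, in electronic energy at ωB97M-V/def2-TZVP//B3LYP-D3(BJ)/def2-SVP in the gas phase.

Then, for H5 with C6 and C5, the point at 77% of the stretch of the path in which the bonds change has an electronic energy at B3LYP-D3(BJ)/def2-SVP in the gas phase of 10.3 kcal/mol below the minimum at the reactant end of the path, with 1.12 Å for H5-C6 (bond order 0.83), 1.76 Å for H5-C5 (0.11).

The path goes on beyond the point at 77% of that stretch: the energy there is still 10.9 kcal/mol above the minimum at the product end of the path. The step has a reaction energy that comes to -21.2 kcal/mol between the minima at the two ends of the path, in electronic energy at B3LYP-D3(BJ)/def2-SVP in the gas phase.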